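`N/[N:2]=[C:1](/N)[CH2:8][CH:9]=O`

What has to be made and broken among C1-C9, C8-N2, C8-C9 and C1-N2 in `N/[N:2]=[C:1](/N)[CH2:8][CH:9]=O>>N[N:2]1[C@@:1](N)([CH:9]=O)[CH2:8]1`?

A carbon-carbon bond forms, a carbon-nitrogen bond forms, a carbon-carbon bond breaks and a carbon-nitrogen double bond becomes a single bond: this pattern the step shares with the other members of its class, steps that start from one molecule, all from a public data set, all recomputed alike. The class takes in which changing bonds share an atom and leaves out all else in a structure; in size the members go up to 10 non-hydrogen atoms.

What does the starting molecule look like? It is an open chain with no ring. C1 bears a double bond to N2, an amino group and the methylene carbon C8. N2 bears a second amino group through a nitrogen-nitrogen single bond. C8 joins C1 to C9, and C9 is the carbon of an aldehyde group.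

Where does each bond go? C8-C9 breaks, so the aldehyde carbon C9 parts from the methylene carbon C8. C1-C9 forms, so the same aldehyde group is attached to C1. C8-N2 forms, and C1-N2 drops to a single bond. At the saddle point the reacting atoms C1, N2, C8 and C9 form a ring of four atoms.

What is new in the product? A three-membered ring of C1, C8 and N2 has closed. C1 now bears the amino group and the aldehyde group, and it is drawn as a stereocentre with one configuration.

Electronic energies in the gas phase, barriers from the minimum at the reactant end of the path; both levels on geometries from B3LYP-D3(BJ)/def2-SVP.

+1.6 kcal/mol: by so much this step's barrier moves from M06-2X/def2-TZVP, 82.7 kcal/mol, to ωB97M-V/def2-TZVP, 84.3 kcal/mol. In its class, 101 steps computed alike, the same change comes to +0.7 kcal/mol in the median and to between -1.2 kcal/mol and +2.2 kcal/mol in eight of ten: this step lies inside that span. Here the allowance outweighs the class's median move, +0.7 kcal/mol; for a next step of this class computed alike, add the class's median to its barrier at M06-2X/def2-TZVP and allow 1.9 kcal/mol either way for the barrier at ωB97M-V/def2-TZVP: the sum lay that near in eight of ten or more of the steps counted. If nothing is added, this step's barrier at M06-2X/def2-TZVP is 1.6 kcal/mol off the one at ωB97M-V/def2-TZVP; adding the median gives 83.4 kcal/mol and leaves 0.9 kcal/mol: within the allowance. This step belongs to the 101 steps counted.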